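A: Start with what the forecaster could see. It had the open chain `C[C:5](=[CH:9]/N)/[C:8](C)=[C:4](/C)N`, the ring product `C[C:5]1=[C:8](C)[C:4](C)(N)[CH:9]1N`, the list of bonds that change, and the level and medium of the calculation. It had no energy, no length and no bond order.

B: And the drawing itself, what does it say?

A: The four carbons C9, C5, C8 and C4 stand in a row, with double bonds at the two ends of the row. C4-C9 forms, so a four-membered carbon ring closes. C8-C4 drops to a single bond. C5-C9 drops to a single bond. C8-C5 rises to a double bond. Nothing breaks. C4 bears a methyl group and an amino group, C9 an amino group and a hydrogen, C5 and C8 a methyl group each.

B: How did the forecaster get from there to a barrier?

A: The forecaster reasoned that the small ring should be less stable than the open conjugated chain. It expected the closure to cost energy and the barrier to be large. The forecaster thought that the groups on C4 and C9 would have to pass one another as the two ends meet. It expected the two amino groups to help the partly made bond somewhat, so that the barrier would not be extreme.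

B: And the look of the saddle point?

A: The forecaster argued that a closure that costs energy should have its transition state toward the ring side of the path. It therefore expected a late transition state, and it guessed that the new bond would already be made to a good part there.

B: Then the calculation. Geometry before energies, please. Where do the two ends stand?

A: The reacting atoms form a ring of four atoms at the saddle point. The optimised structure has C4-C9 at 2.31 Å at the transition state, and the ring minimum shows C4-C9 at 1.61 Å at the product end of the path. On that distance, the blind forecast of 2.15 Å for C4-C9 at the transition state is 0.16 Å shorter than the calculated value.

B: A length is one measure. What do the bond orders say, and by which definition?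

A: A word on definitions: by bond order is meant the Wiberg bond order in the IAO basis, by charge the IAO charge. The new bond comes with a bond order of 0.42 for C4-C9 at the transition state. The two former double bonds show a bond order of 1.23 for C8-C4 and a bond order of 1.27 for C5-C9, and the middle bond has a bond order of 1.50 for C8-C5.

B: Do the charges on the two ends move?

A: The calculation puts 0.10 e on C4 at the reactant end of the path and -0.05 e on C9. At the saddle point it finds 0.11 e on C4 at the transition state and -0.08 e on C9.

B: How far along is the new bond, and does anything happen in separate phases?

A: Along the path the bonds change in one stage. As for progress, C4-C9 has covered 46% of the way to its product bond order at the transition state. That brings us to the position of the saddle point: the blind forecast that the transition state would be late does not hold: this is a central transition state.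

B: Now the energies. What is the convention?

A: Here barriers are counted from the minimum at the reactant end of the path; unless something else is named they are given in electronic energy, in the gas phase, at B3LYP-D3(BJ)/def2-SVP. Between open chain and ring the calculation finds a reaction energy of 11.6 kcal/mol in electronic energy between the minima at the two ends of the path at B3LYP-D3(BJ)/def2-SVP in the gas phase.

B: And the climb? Are there other functionals on the same geometry?

A: Two of them. One yields a barrier in electronic energy above the minimum at the reactant end of the path at M06-2X/def2-TZVP//B3LYP-D3(BJ)/def2-SVP in the gas phase that comes to 59.4 kcal/mol. The other yields a barrier in electronic energy above the minimum at the reactant end of the path at ωB97M-V/def2-TZVP//B3LYP-D3(BJ)/def2-SVP in the gas phase that comes to 58.2 kcal/mol. At the level of the geometry itself the closure has a barrier in electronic energy above the minimum at the reactant end of the path at B3LYP-D3(BJ)/def2-SVP in the gas phase that comes to 53.1 kcal/mol.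

B: How does that sit with the figure given in advance?

A: The blind forecast of 37.0 kcal/mol for the barrier in electronic energy above the minimum at the reactant end of the path at B3LYP-D3(BJ)/def2-SVP in the gas phase lies 16.1 kcal/mol under the calculated value.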